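Student: How high is the barrier when these two molecules join to a ring, and what does the transition state look like?

Tutor: Let me begin with a forecaster who saw only the drawn structures. On seeing them, the forecaster thought of a cycloaddition in which both new bonds would form through one transition state. The forecaster reasoned that the acetyl group and the trifluoromethyl group should both pull electron density out of the double bond. It reasoned that this pull should bring the barrier below that of a plain alkene, though the trifluoromethyl group was expected to add some cost to the approach. The forecaster mistook the carbon end of the three-atom partner for its nucleophilic end, which in a nitrile oxide is the oxygen, and judged the alkene carbon next to the trifluoromethyl group to be the electrophilic one. The carbon-carbon contact should therefore be the shorter of the two at the transition state, in the forecaster's view. The oxygen was thought, by the same mistake, to be the weaker nucleophile, though it is the stronger, and the forecaster assumed that the carbon beside the carbonyl group would be stabilised by conjugation. The carbon-oxygen contact was therefore expected to stay longer. With both contacts expected to be long and a large release of energy expected, the forecaster concluded that the transition state should lie early.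

Now let us name things as they are drawn. In this reaction partner A is `[CH:3]#[N+:8][O-:4]`, which bears C3, O4 and N8, and partner B is `CC(=O)/[CH:1]=[CH:9]/C(F)(F)F`, which bears C1 and C9. C1 carries the acetyl group and C9 carries the trifluoromethyl group. In the product, C3-C9 is a new bond and O4-C1 is a new bond, so a ring of five atoms closes, made of C1, O4, N8, C3 and C9. The drawn triple bond C3-N8 drops to a double bond, and the drawn double bond C9-C1 drops to a single bond.

Geometry comes next. The reacting atoms form a ring of five atoms at the saddle point, with the carbonyl of the acetyl group s-cis to the reacting double bond, and the optimised structure has a C3-C9 distance of 2.17 Å at the transition state. On that carbon-carbon contact, the forecast of 2.15 Å for C3-C9 came out 0.02 Å too short, which counts as a hit. For comparison, the finished ring shows a C3-C9 distance of 1.51 Å at the product end of the path. The other contact is the one from oxygen, where the calculation finds an O4-C1 distance of 2.38 Å at the transition state. The forecast of 2.40 Å for O4-C1 came out 0.02 Å too long, which counts as a hit. Once the ring is closed, this bond has an O4-C1 distance of 1.45 Å at the product end of the path. The vibration that carries the system over the saddle point has a single imaginary frequency of 397i cm-1.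

How far have the bonds come at that point? A word on definitions is needed: charges are IAO charges and bond orders are Wiberg bond orders in the IAO basis, at B3LYP-D3(BJ)/def2-SVP. By this measure C3-C9 stands at 32% of its change in bond order at the transition state, and O4-C1 stands at 20% of its change in bond order. The old bonds can be asked about as well: the alkene shows a C9-C1 bond order of 1.57, and partner A shows a C3-N8 bond order of 2.16. Charge moves between the two molecules too, as partner A has given up 0.05 e of charge at the transition state. Regarding the place of the saddle point on the path, the blind forecast that the transition state would be early holds: this is an early transition state.

That leaves your question about the height. The convention comes before any energy: the level is ωB97M-V/def2-TZVP//B3LYP-D3(BJ)/def2-SVP in the gas phase and the energies are given in electronic energy, unless something else is named; a barrier is counted from the separated molecules. The ring closure as a whole has a reaction energy in electronic energy between the separate, relaxed molecules of the two sides at ωB97M-V/def2-TZVP//B3LYP-D3(BJ)/def2-SVP in the gas phase that comes to -49.6 kcal/mol. For the climb to the saddle point the computed result is a barrier in electronic energy above the separated molecules at ωB97M-V/def2-TZVP//B3LYP-D3(BJ)/def2-SVP in the gas phase that comes to 9.1 kcal/mol. As to that height, the blind forecast of 11.0 kcal/mol for the barrier in electronic energy above the separated molecules at ωB97M-V/def2-TZVP//B3LYP-D3(BJ)/def2-SVP in the gas phase came out 1.9 kcal/mol too high, which counts as a hit.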